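The forecaster thought at once of a four-centre exchange, and you can check the bookkeeping against the drawings yourself. The reactants are the imine `[H]/[N:5]=[CH:6]/C` and the amidine `[H]/N=[C:7](\C)[NH2:4]`; the product is the one molecule `[H]/N=[C:7](/C)[NH:5][CH:6](C)[NH2:4]`. Which bonds differ between the two sides? N4-C6 forms, C7-N5 forms, and C7-N4 breaks. The four reacting atoms C7, N4, C6 and N5 make a ring of four at the transition state.

How did the reasoning go from there? The forecaster reasoned that the lone pair on N5 could attack C7 as in an addition to a carbon-nitrogen double bond. It reasoned that N4 could leave C7 only because it would pick up C6 in the same act. The forecaster argued that the angles in a ring of four should be poor, and that the partial double-bond character of C7-N4 would have to be given up. The forecaster concluded that the barrier should stand above that of a plain nucleophilic addition. For the geometry, the forecaster expected C7-N4 to be moderately stretched, and it expected N4-C6 to be somewhat longer still. The forecaster assumed that the bonds made and broken were alike in kind (mistakenly, since the N5-C6 π bond is traded for a σ bond) and that the exchange should be close to thermoneutral. The forecaster inferred that the transition state should be central.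

Now turn to the saddle point. The calculation gives lengths of 1.61 Å for N4-C6 and 2.05 Å for C7-N5 and 1.63 Å for C7-N4 at the transition state. You need a convention for what comes next: bond orders are Wiberg bond orders in the IAO basis and charges are IAO charges, at B3LYP-D3(BJ)/def2-SVP on the data set's geometries. How far has each bond come? The calculation gives a bond order of 0.76 for N4-C6 at the transition state and a bond order of 0.73 for C7-N4, with a bond order of 0.37 for C7-N5. In shares of the change, N4-C6 has made 74% of its change in bond order, and C7-N4 has made 38% of its change in bond order. For the third bond, C7-N5 has made 32% of its change in bond order. For the three of them, on average the three forming and breaking bonds stand at 48% of their change in bond order.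

How high is all this? A word on conventions before any energy: energies are given in electronic energy at B3LYP-D3/TZVP in the gas phase, unless something else is named, and a barrier is counted from the separate reactants, each as the data set optimised it on its own. The energies are the RGD1 data set's own, at B3LYP-D3/TZVP; the set assigned the saddle point to this reaction with a trained classifier and reports no path followed from it at a DFT level; bond orders and charges are ours, at B3LYP-D3(BJ)/def2-SVP on the data set's geometries. For the forward direction the calculation gives a 56.9 kcal/mol barrier in electronic energy at B3LYP-D3/TZVP in the gas phase (above the separate reactants, each as the data set optimised it on its own). Between the two sides it gives a reaction energy of -15.8 kcal/mol in electronic energy at B3LYP-D3/TZVP in the gas phase (between the molecules of the two sides, each as the data set optimised it on its own). At this level, the calculation makes the reaction more downhill than the nearly thermoneutral exchange that the forecaster expected. For the way back it gives a reverse barrier of 72.7 kcal/mol in electronic energy at B3LYP-D3/TZVP in the gas phase (above the product as the data set optimised it on its own).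

Now go through the guesses with me, item by item. On the height: the blind forecast of 36.0 kcal/mol for the barrier in electronic energy at B3LYP-D3/TZVP in the gas phase (above the separate reactants, each as the data set optimised it on its own) came out 20.9 kcal/mol too low. On the forming bond to C6: the blind forecast of 2.05 Å for N4-C6 at the transition state came out 0.44 Å too long. On the breaking bond: the forecast of 1.95 Å for C7-N4 came out 0.32 Å too long. On where the saddle point stands between the two sides: the blind forecast that the transition state would be central holds: this is a central transition state.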